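`CC[C:3]#[N+:4][N-:1]C.C=[C:8]=[CH2:5]`

As drawn, both reactions pair allene, `C=[C:8]=[CH2:5]`, with a nitrile imine that carries a methyl group on its terminal nitrogen N1. In `CC[C:3]#[N+:4][N-:1]C` the carbon terminus C3 bears an ethyl group, and in `C[N-:1][N+:4]#[C:3]c1ccc(F)cc1` the same atom bears a 4-fluorophenyl group. The one change therefore stands directly on an atom that gains a bond. C3-C8 forms at that end and N1-C5 forms at the opposite end, while C8-C5 drops to a single bond and C3-N4 drops from a triple to a double bond. The reacting atoms form a ring of five atoms at the transition state.

From the structures one would expect the aryl group to conjugate with the dipole and to stabilise its ground state. The forecaster reasoned that this stabilisation would be partly surrendered on bending toward the transition state. It thought the para-fluorine would do little to change this. The ethyl group was expected to offer no such conjugation, and the forecaster reasoned that its dipole would bend more cheaply. The forecaster concluded that the ethyl member should have the lower barrier and that the gap could be given as a figure.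

The level is ωB97M-V/def2-TZVP//B3LYP-D3(BJ)/def2-SVP in the gas phase and the energies are given in electronic energy, unless something else is named; a barrier is counted from the separated molecules. On the order of the two members, the blind forecast that the ethyl member would have the lower barrier holds: the barrier in electronic energy above the separated molecules at ωB97M-V/def2-TZVP//B3LYP-D3(BJ)/def2-SVP in the gas phase for the ethyl member, 8.2 kcal/mol, is lower than that for the 4-fluorophenyl member, 9.4 kcal/mol. The blind forecast of 1.5 kcal/mol for the gap by which the ethyl member would lie below the other, both barriers taken in electronic energy above the separated molecules at ωB97M-V/def2-TZVP//B3LYP-D3(BJ)/def2-SVP in the gas phase, came out 0.3 kcal/mol too large, which counts as a hit. Going from the ethyl group to the 4-fluorophenyl group on C3, the barrier in electronic energy above the separated molecules at ωB97M-V/def2-TZVP//B3LYP-D3(BJ)/def2-SVP in the gas phase of the 4-fluorophenyl member lies 1.2 kcal/mol above that of the ethyl member.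

The transition states themselves are the next matter. The bond orders are of Wiberg's kind, in the IAO basis, at B3LYP-D3(BJ)/def2-SVP. The two forming bonds are the ones to ask about, the one at the substituted carbon and the one at the methylated nitrogen. In the calculation, at the transition state of the ethyl member, C3-C8 and N1-C5 are about equally far along, and at the transition state of the 4-fluorophenyl member, C3-C8 and N1-C5 are about equally far along. Across the pair, the two members are about the same in the mean share of their change in bond order that the two forming bonds have made, the share of its change in bond order that C3-C8 has made, the share of its change in bond order that N1-C5 has made and the synchronicity, all at the transition state. As for the position on the path, the transition state is early in both members.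

Where the step ends, the reaction energy in electronic energy between the separate, relaxed molecules of the two sides at ωB97M-V/def2-TZVP//B3LYP-D3(BJ)/def2-SVP in the gas phase for the ethyl member, -82.3 kcal/mol, and that for the 4-fluorophenyl member, -81.7 kcal/mol, are about the same. For the method behind the geometries, the barrier in electronic energy above the separated molecules at B3LYP-D3(BJ)/def2-SVP in the gas phase for the ethyl member, 4.6 kcal/mol, and that for the 4-fluorophenyl member, 5.5 kcal/mol, are about the same.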